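The question is which bonds change in `ClC=[C:1]=[O:4].CO[C:7](C)=[C:2]=O>>CO[C@@:7]1(C)/[C:1](=C/Cl)[O:4][C:2]1=O` and how high the barrier of this step stands.

As drawn, from left to right, this step is a [2+2] cycloaddition of two ketenes to a 4-alkylidene beta-lactone (the diketene type).

C7-C1 forms and C2-O4 forms, so two bonds form. C7-C2 drops to a single bond, and C1-O4 drops to a single bond. No bond breaks outright, and no atom leaves either molecule.

One molecule is chloroketene. Its central carbon is C1, double-bonded on one side to O4 and on the other to an unlabelled carbon that bears the chlorine and one hydrogen. The other molecule is a ketene with two groups on its end carbon: C7 bears a methoxy group and a methyl group and is double-bonded to C2, the central carbon, which also carries the ketene oxygen.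

Each ketene therefore reacts through a different double bond: chloroketene through its carbon-oxygen double bond, its partner through its carbon-carbon double bond. The new bond C7-C1 joins the end carbon of one ketene to the central carbon of the other. The new bond C2-O4 joins the central carbon of that same ketene to the oxygen of chloroketene. The double bond from C1 to the chlorine-bearing carbon stays a double bond, and so does the bond from C2 to its oxygen.

The product holds a four-membered ring of three carbons and one oxygen. That ring runs from C7 through C1, O4 and C2 and back to C7. C7 now has four different neighbours, C1 carries the chlorine-bearing alkylidene carbon outside the ring, and C2 is a ring carbonyl carbon.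

On geometries from B3LYP-D3(BJ)/def2-SVP throughout: electronic energies in the gas phase, with barriers from the separated molecules.

Between M06-2X/def2-TZVP and ωB97M-V/def2-TZVP this step's barrier moves by -0.4 kcal/mol: from 7.8 kcal/mol to 7.4 kcal/mol.

Its class, 266 steps computed alike, has a median of -0.9 kcal/mol for that change, with eight of ten from -1.8 kcal/mol to -0.3 kcal/mol: this step lies inside that span.

A next step of this class computed alike: its barrier at M06-2X/def2-TZVP plus the class's median, give or take 0.9 kcal/mol, is what to expect at ωB97M-V/def2-TZVP: it held in eight of ten or more of these steps.

For this step the sum is 6.9 kcal/mol and the barrier at ωB97M-V/def2-TZVP 7.4 kcal/mol: 0.5 kcal/mol apart, within the allowance.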